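Which bonds have to be made and broken, atom label by atom label, in `CC(C)C[C:2]#[N+:7][N-:5][C:4](C)=[O:1]>>CC(C)C[c:2]1[o:1][c:4](C)[n:5][n:7]1`?

The step drawn here, read from left to right, is a ring closure of an N-acyl nitrile imine to a 1,3,4-oxadiazole.

The bond to be made is C2-O1. Three others change their order: C4-O1, N5-C4 and C2-N7. Nothing has to break, and no hydrogen moves from one atom to another.

Now read the reactant along its chain, which holds no ring. C2 carries an isobutyl group through that group's methylene carbon and is triply bonded to N7. N7 bears the formal positive charge and is singly bonded to N5, which bears the formal negative charge. N5 is singly bonded to C4, the carbonyl carbon of an acetyl group: C4 carries a methyl group and is doubly bonded to O1. The reacting atoms therefore run C2, N7, N5, C4, O1, and the new bond joins the two ends of that run.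

Take the changes one at a time. C2-O1 forms between the carbon that carries the isobutyl group and the carbonyl oxygen. C4-O1 drops to a single bond. N5-C4 rises to a double bond. C2-N7 goes from a triple bond to a double bond. The isobutyl group and the methyl group take no part in any of these changes, and each stays on its own carbon.

New in the product, `Cc1nnc(CC(C)C)o1`, is a five-membered ring with one oxygen and two nitrogens in it, and both formal charges are gone.

Both barriers count from the reactant at its lowest located minimum, at B3LYP-D3(BJ)/def2-SVP, with geometries and harmonic frequencies of that level, as an ideal gas at 298.15 K and 1 atm; in this class one molecule passes through the saddle point.

Added here are the changes in zero-point energy and thermal enthalpy and the entropy term, which is minus the temperature times the change in entropy.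

The barrier goes from 7.3 kcal/mol in electronic energy to 8.5 kcal/mol in free energy: by +1.2 kcal/mol.

By itself the entropy term is +2.2 kcal/mol: on one molecule's way to the saddle point, translation and nearly all rotation stay as they were.

In the 97 reactions counted for this class the median correction is +0.8 kcal/mol, four in five from +0.4 kcal/mol to +1.4 kcal/mol; here it lies inside that range.

What to try on a further reaction of the class: add 0.8 kcal/mol, allow a margin of 0.6 kcal/mol; at least four cases in five stayed inside that.

Here: 8.1 kcal/mol by the sum, 8.5 kcal/mol by the calculation: 0.4 kcal/mol apart, inside the margin.

How often such an estimate holds was counted on some computed cases of the class; for further cases it may hold less often.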